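The bonds that have to be made and broken in `C[N+:6](C)(C)[N-:7][C:1](=[O:9])[c:4]1cccnc1>>C[N:6](C)C.c1cnc[c:4]([N:7]=[C:1]=[O:9])c1` are C4-N7, which forms, and C4-C1 and N7-N6, which break. As drawn, from left to right, this step is a Curtius-type rearrangement of an N-acyl aminimide, the carbon group passing from the acyl carbon to nitrogen as the tertiary amine leaves. The reactant `C[N+:6](C)(C)[N-:7][C:1](=[O:9])[c:4]1cccnc1` carries two formal charges on adjacent atoms: N6, bonded to three methyl groups, is positive, and its neighbour N7 is negative. N7 has two bonds, one to N6 and one to the acyl carbon C1. C1 bears the carbonyl oxygen O9 and is joined to C4, a carbon of the six-membered pyridine ring. One ring carbon separates C4 from the ring nitrogen. The products are two neutral molecules. One of them, `C[N:6](C)C`, is trimethylamine, with N6 bearing its three methyl groups. The other, `[O:9]=[C:1]=[N:7][c:4]1cccnc1`, is an isocyanate: the pyridine ring now bears N7 at C4, and C1-N7 rises to a double bond, with C1 bonded to N7 and O9 alone. Geometries from B3LYP-D3(BJ)/def2-SVP; on them electronic energies in the gas phase, barriers from the reactant at its lowest located minimum. 40.6 kcal/mol at M06-2X/def2-TZVP, 39.9 kcal/mol at ωB97M-V/def2-TZVP: this step's barrier moves by -0.7 kcal/mol between the two. In its class 33 steps are computed alike, median move -0.7 kcal/mol; eight of ten are found in the span from -0.8 kcal/mol to -0.3 kcal/mol: this step lies inside that span. The ωB97M-V/def2-TZVP barrier of a next step computed alike is estimated from its M06-2X/def2-TZVP barrier by adding the class's median, and 0.4 kcal/mol is the allowance: in eight of ten cases or more a counted step stayed within the allowance. This step's own barriers, 40.6 kcal/mol at M06-2X/def2-TZVP and 39.9 kcal/mol at ωB97M-V/def2-TZVP, differ by 0.7 kcal/mol; adding the median gives 39.9 kcal/mol and leaves 0.0 kcal/mol: within the allowance. The 33 steps counted include this step.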